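Across `[CH3:3][OH:7].C/[N:9]=[CH:1]/c1cccnc1>>[CH2:3]=[O:7].C[NH:9][CH2:1]c1cccnc1`, the bonds to be made are H3-C1 and H7-N9, and the bonds to be broken are H3-C3 and O7-H7. H3 passes from carbon to carbon and H7 from oxygen to nitrogen, each between the two molecules. The alcohol is methanol: C3 bears three hydrogens, H3 among them, and O7, its hydroxyl oxygen, bears H7. The imine has a methyl group on N9, and a double bond joins N9 to C1. C1 bears one hydrogen and a pyridine ring. That ring has six atoms, five carbons and one nitrogen, and one ring carbon stands between the attachment carbon and the ring nitrogen. Methanol gives formaldehyde, in which C3-O7 rises to a double bond and C3 bears two hydrogens. In the second product, a secondary amine, C1-N9 drops to a single bond, C1 is a methylene group between the ring and N9, and N9 bears the methyl group and the former H7.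

The numbers of 54 reactions of our own computing, each, as drawn, an uncatalysed transfer of two hydrogens from an alcohol to an imine, stand together on a card (a summary in numbers, counted over reactions of one class) of this reaction's class; these reactions all pair an alkanol, a primary alcohol, or a secondary alcohol with a methyl group on the carbinol carbon, with an imine of formaldehyde, an N-methyl aldimine of another aldehyde or an imine of acetone; in all they have 7 to 11 non-hydrogen atoms. Energies are electronic energies at ωB97M-V/def2-TZVP//B3LYP-D3(BJ)/def2-SVP in the gas phase; a barrier counts from the separated molecules. The card's barriers: median 29.4 kcal/mol; eight in ten from 28.1 kcal/mol to 31.3 kcal/mol. The card's test on itself: each member is left out in turn and given the median of the others; the mean absolute error is 1.0 kcal/mol, and 85% of the estimates lie within two kcal/mol. The card's estimate for this reaction, made without it, comes to 29.4 kcal/mol. This reaction's own calculation finds a barrier of 31.6 kcal/mol. This barrier lies over the upper end of the span in which eight of ten of the card's barriers lie. The estimate missed by 2.2 kcal/mol, too low; that is larger than the card's mean error of 1.0 kcal/mol. At the saddle point, eight of ten of the card's reactions show H3-C1 at 1.51 Å to 1.54 Å; estimate 1.53 Å, calculation 1.53 Å; eight of ten of the card's reactions show H7-N9 at 1.10 Å to 1.16 Å; estimate 1.14 Å, calculation 1.10 Å; eight of ten of the card's reactions show H3-C3 at 1.26 Å to 1.29 Å; estimate 1.28 Å, calculation 1.29 Å; eight of ten of the card's reactions show O7-H7 at 1.32 Å to 1.47 Å; estimate 1.37 Å, calculation 1.47 Å.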